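A: The forecaster's first thought on seeing `COC(=O)[NH:9][CH2:1][CH3:6]` was that H1 would hop from C1 to the methyl carbon C6 as methane leaves. As drawn, C6-H1 forms, C1-H1 breaks and C6-C1 breaks, and the fragments are `COC(=O)[NH+:9]=[CH-:1]` and `[CH4:6]`.

B: So C1 keeps only N9 and one hydrogen as neighbours. How did the forecaster get from there to a barrier?

A: By bookkeeping. The forecaster reasoned that two bonds are given up while only one is won. It reasoned that the lone pair on N9 would repay part of the deficit, and that the ester group on N9 would compete for that pair. The forecaster then pictured the reverse step as insertion of the divalent carbon into methane. It expected that step to cost something of its own, and the forward barrier should then be that cost added to the energy of the products.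

B: And the look of the saddle point?

A: The forecaster pictured three centres, with H1 bridging C1 and C6. It reasoned that a climb of this kind would put the transition state near the products. C6-C1 should then be well stretched, and C6-H1 was expected to be largely made yet still elongated relative to methane.

B: Then the geometry. What does C6-C1 start from?

A: The optimised reactant has a C6-C1 distance of 1.53 Å at the reactant end of the path, and the saddle point has a C6-C1 distance of 2.22 Å at the transition state. For this bond, the forecast of 2.15 Å for C6-C1 came out 0.07 Å too short, which counts as a hit.

B: And the new bond to H1?

A: At the saddle point the calculation finds a C6-H1 distance of 1.37 Å, against a C6-H1 distance of 1.10 Å at the product end of the path. The blind forecast of 1.35 Å for C6-H1 at the transition state came out 0.02 Å too short, which counts as a hit.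

B: Where does H1 stand between its two carbons?

A: C1-H1 at the transition state, 1.23 Å, is shorter than C6-H1, 1.37 Å. The three atoms C1, H1 and C6 close the ring at the transition state, and C1-N9 lies outside it.

B: Lengths alone say little about how much bonding is left. Are there bond orders?

A: Yes; bond orders are Wiberg bond orders in the IAO basis and charges are IAO charges, at B3LYP-D3(BJ)/def2-SVP. The computed values are C6-H1 with a bond order of 0.36 at the transition state, C1-H1 with a bond order of 0.59 and C6-C1 with a bond order of 0.56. Outside the ring stands C1-N9 with a bond order of 1.23.

B: How does that translate into progress along each change?

A: On average the three forming and breaking bonds stand at 40% of their change in bond order. Also, the path runs in one stage, with a synchronicity of 0.93 at the transition state.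

B: Which bears on the position of the saddle point.

A: On that question, the blind forecast that the transition state would be late does not hold: the transition state is early.

B: Now the energies. Under which convention?

A: Throughout, the level is ωB97M-V/def2-TZVP//B3LYP-D3(BJ)/def2-SVP in the gas phase and the energies are given in electronic energy, unless something else is named; a barrier is counted from the minimum at the reactant end of the path. The two ends of the path are separated by a 63.0 kcal/mol reaction energy in electronic energy between the minima at the two ends of the path at ωB97M-V/def2-TZVP//B3LYP-D3(BJ)/def2-SVP in the gas phase.

B: And the height of the saddle point?

A: The calculation gives a barrier in electronic energy above the minimum at the reactant end of the path at ωB97M-V/def2-TZVP//B3LYP-D3(BJ)/def2-SVP in the gas phase that comes to 85.8 kcal/mol. As to the height, the blind forecast of 80.0 kcal/mol for the barrier in electronic energy above the minimum at the reactant end of the path at ωB97M-V/def2-TZVP//B3LYP-D3(BJ)/def2-SVP in the gas phase came out 5.8 kcal/mol too low.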